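`CC(C)[CH2:7][CH2:9][NH2:5]`

What do you see at the reacting end of this amine? You see an amino group, N5, on the carbon C9, and C9 carries two hydrogens, one of them named H9. Right next to C9 stands C7, a methylene carbon, and C7 carries an isopropyl group. Here is the reaction as drawn: `CC(C)[CH2:7][CH2:9][NH2:5]>>[NH2+:5]=[CH-:9].CC(C)[CH3:7]`. The steps classed with this one are steps that start from one molecule, taken from two public data sets and computed anew; they share one pattern of bonds with it: a carbon-hydrogen bond forms, a carbon-carbon bond breaks, a carbon-hydrogen bond breaks and a carbon-nitrogen single bond becomes a double bond. Of a structure only the changing bonds, and which of them have an atom in common, decide on membership; 10 non-hydrogen atoms is the largest member's size.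

Now read those changes on your own atoms. You start from one molecule, the primary amine `CC(C)[CH2:7][CH2:9][NH2:5]`, and you end with two. Which bonds break? C9-H9 breaks, and C9-C7 breaks, which cuts the chain between the carbon bearing the amino group and the isopropyl side. Where does H9 end up? It ends up on C7: C7-H9 forms, and C7 now bears three hydrogens as a methyl group of isobutane, `CC(C)[CH3:7]`. And what about the nitrogen? C9-N5 rises to a double bond. That gives you the small fragment `[CH-:9]=[NH2+:5]`, in which C9 bears one hydrogen and a formal negative charge, and N5 bears two hydrogens and a formal positive charge. What shape do the reacting atoms take at the saddle point? There C7, C9 and H9 form a three-membered ring, and N5 lies outside it.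

In this class one molecule passes through the saddle point; level, geometries and harmonic frequencies: B3LYP-D3(BJ)/def2-SVP; an ideal gas, 298.15 K, 1 atm; barriers count from the minimum at the reactant end of the path. A Gibbs free energy of activation adds to the electronic barrier the changes in zero-point energy, thermal enthalpy and, times minus the temperature, entropy. In electronic energy the barrier is 96.4 kcal/mol, in free energy 91.8 kcal/mol: this step's correction comes to -4.6 kcal/mol. By itself the entropy term is -0.4 kcal/mol: on one molecule's way to the saddle point, translation and nearly all rotation stay as they were. 89 steps counted for the class: a median correction of -5.5 kcal/mol, four in five between -6.4 kcal/mol and -4.3 kcal/mol; this step's correction lies inside that range. Taking 5.5 kcal/mol off the electronic barrier of each of these steps gave the one in free energy to within 1.2 kcal/mol in at least four cases in five: the margin to keep. Tried on this step: 96.4 kcal/mol with 5.5 kcal/mol taken off comes to 90.9 kcal/mol; the calculation gives 91.8 kcal/mol: 0.9 kcal/mol off, inside the margin.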